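Which groups sit on the reacting atoms of `c1c([C:1](c2cc(OC)nc(c2)OC)=[CH2:7])c2c(n1C)cc(cc2)OC.F[C:3](F)F>>n1(c2cc(ccc2c([C:1]([CH2:7][C:3](F)(F)F)c2cc(nc(c2)OC)OC)c1)OC)C`? C7 is a methylene carbon, carrying two hydrogens and joined by a double bond to C1. C1 carries two rings: a pyridine ring with two methoxy groups, and an indole ring with a methoxy group on its benzene part and a methyl group on nitrogen. C3 bears three fluorine atoms and the unpaired electron of the trifluoromethyl radical. In the product, C7 is bonded to C3, and C1 carries the unpaired electron along with the same two rings.

In kind, the step is an attack of a carbon radical at the unsubstituted end of a vinyl arene.

What has to change? C7-C3 forms, and C7-C1 turns into a single bond. The drawing is silent on the transition state, and a careful reader asks for distances before any energy. How far apart are C7 and C3 there? The computed saddle point has C7-C3 at 2.63 Å at the saddle point, beside C7-C3 measuring 1.51 Å in the path's last minimum. And what of the bond between C7 and C1? Its two lengths to compare are C7-C1 measuring 1.33 Å at the reactant end of the path and C7-C1 measuring 1.34 Å in the transition state. For the drawn single bond, the computation yields a C7-C1 separation of 1.50 Å at the end of the path.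

Distances give no height, though. How large is the barrier, and what energy separates the two sides? For these questions, gas-phase electronic energy is meant, counted from the complex of the two partners. Behind the geometries and energies stands OrbMol v2 (a neural network potential). The calculation puts this step at a barrier of 2.0 kcal/mol. The second answer comes out as a -46.3 kcal/mol reaction energy from start to end of the path. Just one starting arrangement and conformer of the partners was followed. The potential was built to copy ωB97M-V/def2-TZVPD.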